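The question is which bonds are made and broken in `C[S@:9](=[O:3])[C:8](C)(C)[CH2:4]c1cccnc1>>C[S:9][OH:3].C[C:8](C)=[CH:4]c1cccnc1`, and what barrier the step carries. As drawn, from left to right, this step is a sulfoxide syn elimination. The bond to be made is H4-O3, and the bonds to be broken are H4-C4 and C8-S9. The reactant `C[S@:9](=[O:3])[C:8](C)(C)[CH2:4]c1cccnc1` is a sulfoxide: S9, drawn as a stereocentre, bears a methyl group, the oxygen O3 and the carbon C8. C8 is a quaternary carbon with two methyl groups beside S9 and C4. C4 is a methylene carbon that carries H4, a second hydrogen and a pyridine ring, joined through the ring carbon next but one to the ring nitrogen. The chain O3, S9, C8, C4, H4 links the reacting atoms. C4-C8 rises to a double bond in the alkene `C[C:8](C)=[CH:4]c1cccnc1`, where C4 bears one hydrogen and the ring, and C8 bears two methyl groups. In the second product `C[S:9][OH:3]`, O3 bears the former H4 and is singly bonded to S9, which carries the methyl group. The geometries come from B3LYP-D3(BJ)/def2-SVP; the barriers, electronic energies in the gas phase, count from the reactant at its lowest located minimum. From B3LYP-D3(BJ)/def2-SVP to B3LYP-D3(BJ)/def2-TZVP this step's barrier goes from 21.6 kcal/mol to 27.9 kcal/mol: by +6.3 kcal/mol. The median move among 121 steps of its class computed alike is +6.1 kcal/mol; eight of ten moves range from +5.0 kcal/mol to +7.2 kcal/mol: this step lies inside that span. For a next step computed alike expect the barrier at B3LYP-D3(BJ)/def2-TZVP within 1.1 kcal/mol of its barrier at B3LYP-D3(BJ)/def2-SVP plus the class's median: of the steps counted, eight of ten or more bear that out. With nothing added this step's barriers at B3LYP-D3(BJ)/def2-SVP and at B3LYP-D3(BJ)/def2-TZVP lie 6.3 kcal/mol apart; once the median is added the distance is 0.2 kcal/mol (the sum: 27.7 kcal/mol): within the allowance. None of the 121 steps counted is this step.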